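Nothing here is taken on trust, so the drawing comes first. At the reactant end of the path stand two separate molecules, each with its bonds as drawn, and the whole step reads `Clc1ccc([C:9]#[N+:6][S-:7])cc1.CCO[C:1]#[CH:8]>>CCO[c:1]1[c:9](-c2ccc(Cl)cc2)[n:6][s:7][cH:8]1`. As drawn, from left to right, this step is a 1,3-dipolar cycloaddition of a nitrile sulfide to an alkyne.

Read the left side atom by atom. In `Clc1ccc([C:9]#[N+:6][S-:7])cc1` the carbon C9 carries the chlorine-bearing benzene ring and is joined by a triple bond to N6. N6 bears a formal positive charge and is joined to S7, which bears a formal negative charge. In `CCO[C:1]#[CH:8]` a triple bond joins C1 and C8. C1 carries the ethoxy group through its oxygen, and C8 carries the one hydrogen of the alkyne.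

Now the right side, `CCO[c:1]1[c:9](-c2ccc(Cl)cc2)[n:6][s:7][cH:8]1`. It holds a five-membered ring. Walking round that ring gives C1, C9, N6, S7, C8 and back to C1. The ethoxy group stays on C1, the benzene ring stays on C9, and the hydrogen stays on C8. Two bonds form: C9-C1 and S7-C8. C9-N6 and C1-C8 are triple as drawn on the left and ring bonds on the right.

The drawing gives the connections; the energies and distances along the path are for the calculation to give. A sceptic wants the terms stated: barriers are counted from the complex of the two partners; unless something else is named they are given in electronic energy, in the gas phase, at B3LYP-D3(BJ)/def2-SVP. Likewise, charges are IAO charges and bond orders are Wiberg bond orders in the IAO basis. Along the path the bonds change in one stage.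

Where does the transition state lie? The transition state comes at 22% of the stretch of the path in which the bonds change. Judged by how far the bond changes have come, the transition state is early.

What do C9-C1 and S7-C8 measure at that point, and where does the energy stand? 22% into the stretch of the path in which the bonds change, the electronic energy at B3LYP-D3(BJ)/def2-SVP in the gas phase stands at 16.5 kcal/mol above the complex of the two partners; C9-C1 is 2.30 Å long (bond order 0.22), S7-C8 is 2.74 Å long (0.23).

How high is the barrier, and what does the second level give? The calculation puts forward a barrier of 16.5 kcal/mol in electronic energy above the complex of the two partners at B3LYP-D3(BJ)/def2-SVP in the gas phase. Beside it stands a barrier of 19.3 kcal/mol in electronic energy above the complex of the two partners at ωB97M-V/def2-TZVP//B3LYP-D3(BJ)/def2-SVP in the gas phase.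

And what of C9-C1 and S7-C8 near the close of the stretch: how long are they, and where does the energy stand there? 98% into the stretch of the path in which the bonds change, the electronic energy at B3LYP-D3(BJ)/def2-SVP in the gas phase stands at 62.0 kcal/mol below the complex of the two partners; C9-C1 is 1.48 Å long (bond order 1.11), S7-C8 is 1.88 Å long (1.08).

At 98% of that stretch the path is not yet at its end: the energy there lies 14.9 kcal/mol above the minimum at the product end of the path. The step as a whole has a reaction energy in electronic energy between the minima at the two ends of the path at B3LYP-D3(BJ)/def2-SVP in the gas phase that comes to -76.9 kcal/mol.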